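A: The forecaster could see the structures, the bonds that change, the level and the medium, and it could see no number of the calculation. The step as drawn: `CC(=O)c1ccc([SiH2:2][CH2:7][C:9]#[N:1])cc1>>CC(=O)c1ccc([SiH2:2][N:1]=[C:9]=[CH2:7])cc1`.

B: What kind of step is that?

A: As drawn, from left to right, this step is a 1,3 shift of silicon from carbon to nitrogen in alpha-silyl nitriles.

B: Read the two sides for me.

A: On the left, Si2 carries the aryl ring and is bonded to C7. C7 is bonded to C9, and C9 is joined to N1 by a triple bond. The ring bears an acetyl group para to silicon. On the right, Si2 is bonded to N1, and C7, C9 and N1 form a chain of two double bonds. Si2-C7 breaks and Si2-N1 forms.

B: What did the forecaster make of that from the structures alone?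

A: The forecaster pictured Si2 bridging C7 and N1 in a cyclic arrangement. The forecaster reasoned that silicon would tolerate such bridging well, and it reasoned that the nearly linear nitrile unit would have to bend at some cost.

B: And the substituents?

A: The para acetyl group should make silicon more willing to accept the nitrogen lone pair. The cyano group should help with the negative character developing on the C7-C9 fragment. The forecaster judged that neither effect would be dramatic, and it guessed a single figure for the barrier.

B: What shape did it give the saddle point?

A: The forecaster expected reactant and product to lie close in energy, with the product perhaps slightly above. A transition state between them should be central, with both partial bonds stretched. Silicon should sit roughly symmetrically between the two atoms it exchanges.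

B: And the lengths?

A: The forecaster reasoned from ordinary single-bond lengths of silicon to carbon and silicon to nitrogen, and it guessed a stretched value for each, with the breaking bond the longer.

B: Then to the calculation. What are the terms for an energy?

A: Unless something else is named, an energy here is a free energy (low modes after Grimme, 1 M) at ωB97M-V/def2-TZVP on geometries from B3LYP-D3(BJ)/def2-SVP in the gas phase and a barrier is counted from the reactant at its lowest located minimum.

B: How high is the climb from the reactant?

A: In the calculation, level after level on the same structures (the saddle point and the minima on both sides, from B3LYP-D3(BJ)/def2-SVP), the barrier in free energy (low modes after Grimme, 1 M) above the reactant at its lowest located minimum in the gas phase reads 54.0 kcal/mol at B3LYP-D3(BJ)/def2-SVP, 51.4 kcal/mol at B3LYP-D3(BJ)/def2-TZVP, 52.5 kcal/mol at PBE0-D3(BJ)/def2-SVP, 56.5 kcal/mol at ωB97X-D/def2-SVP and 51.1 kcal/mol at ωB97M-V/def2-TZVP. The blind forecast of 35.0 kcal/mol for the barrier in free energy (low modes after Grimme, 1 M) above the reactant at its lowest located minimum at ωB97M-V/def2-TZVP//B3LYP-D3(BJ)/def2-SVP in the gas phase came out 16.1 kcal/mol too low.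

B: Does a continuum medium touch that?

A: Going from the gas phase to the SMD (solvation model based on density) continuum model of acetonitrile at B3LYP-D3(BJ)/def2-SVP, in electronic energy, raises the barrier, counted from the reactant at its lowest located minimum, by 2.9 kcal/mol. On the side of toluene, going from the gas phase to the SMD (solvation model based on density) continuum model of toluene at B3LYP-D3(BJ)/def2-SVP, in electronic energy, raises the barrier, counted from the reactant at its lowest located minimum, by 1.2 kcal/mol.

B: And the balance between the two ends of the step?

A: The step as a whole carries an 8.9 kcal/mol reaction energy between the reactant and the product, each at its lowest located minimum, in free energy (low modes after Grimme, 1 M) at ωB97M-V/def2-TZVP//B3LYP-D3(BJ)/def2-SVP in the gas phase. At this level, the product lies further above the reactant than the forecaster expected.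

B: Now the geometry. What happens to the bond that breaks?

A: The path opens with Si2-C7 at 1.92 Å at the reactant end of the path, and then comes Si2-C7 at 2.45 Å at the transition state. The forecast of 2.25 Å for Si2-C7 came out 0.20 Å too short.

B: The bond that forms?

A: The saddle point has Si2-N1 at 2.19 Å. The forecast of 2.05 Å for Si2-N1 came out 0.14 Å too short, which counts as a hit. The path closes with Si2-N1 at 1.75 Å at the product end of the path.

B: What do bond order and charge mean here?

A: By bond order is meant the Wiberg bond order in the IAO basis, by charge the IAO charge, at B3LYP-D3(BJ)/def2-SVP.

B: What do the bonds look like at the saddle point?

A: The two bonds at silicon stand as Si2-N1 with a bond order of 0.24 at the transition state and Si2-C7 with a bond order of 0.25. The carbon chain shows C7-C9 with a bond order of 1.35 and C9-N1 with a bond order of 2.29.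

B: And the charges?

A: The calculation sets 0.80 e on Si2 at the reactant end of the path beside 0.96 e on Si2 at the transition state. For the nitrogen, -0.25 e on N1 at the reactant end of the path stands beside -0.39 e on N1 at the transition state.

B: How far has each bond come?

A: Si2-N1 has covered 26% of the way to its product bond order, while Si2-C7 has covered 73% of the way to its product bond order. At the transition state, Si2-N1 is less advanced than Si2-C7. On average the two forming and breaking bonds stand at 50% of their change in bond order at the transition state, with a synchronicity of 0.53 at the transition state. The path has a single stage. The blind forecast that the transition state would be central holds: this is a central transition state.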